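In the reaction `O=C[C:1]([CH:6]=[CH2:9])=[CH2:3].Fc1c(F)c(F)c(C[CH:5]=[O:2])c(F)c1F>>O=C[C:1]1=[CH:6][CH2:9][O:2][C@H:5](Cc2c(F)c(F)c(F)c(F)c2F)[CH2:3]1`, a formyl group sits on C1 of the diene. C1 is bonded to the methylene end C3 and to C6, and C6 carries the other methylene end, C9. In the aldehyde partner, C5 is double-bonded to O2 and carries a pentafluorobenzyl group. The step drawn here, read from left to right, is a hetero-Diels-Alder reaction of a diene with a heterodienophile. Comparing the two sides, C3-C5 forms and C9-O2 forms, and the six-membered ring of the product closes. C5-O2 drops to a single bond, C3-C1 drops to a single bond, C6-C9 drops to a single bond, and C1-C6 rises to a double bond. The transition state is endo, and its reacting atoms form a ring of six atoms.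

The forecaster reasoned that the aldehyde group on the diene drained electron density from it. The forecaster argued that the carbonyl partner was itself electron-poor, so neither partner should supply the polarity pairing that eases such additions. The forecaster judged the situation unfavorable for a fast cycloaddition. The forecaster reasoned that giving up a carbon-carbon pi bond and a carbonyl pi bond for a carbon-carbon and a carbon-oxygen single bond would release energy. It reasoned that the release should be smaller than in an all-carbon case, because the strong carbonyl pi bond would be sacrificed. The forecaster thought that the retained conjugation of the aldehyde group and the new ring would help.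

An energy scale has to be fixed before any of this can be quantified. Unless something else is named, an energy here is an electronic energy at ωB97M-V/def2-TZVP on geometries from B3LYP-D3(BJ)/def2-SVP in the gas phase and a barrier is counted from the separated molecules. The calculation gives a 23.0 kcal/mol barrier in electronic energy above the separated molecules at ωB97M-V/def2-TZVP//B3LYP-D3(BJ)/def2-SVP in the gas phase. The blind forecast of 28.0 kcal/mol for the barrier in electronic energy above the separated molecules at ωB97M-V/def2-TZVP//B3LYP-D3(BJ)/def2-SVP in the gas phase lies 5.0 kcal/mol over the calculated value.

Other kinds of energy can be quoted for the same saddle point. Zero-point energy is the energy that a molecule's vibrations retain even at absolute zero. With that term included, the saddle point carries a 25.0 kcal/mol barrier in electronic energy with zero-point energy above the separated molecules at ωB97M-V/def2-TZVP//B3LYP-D3(BJ)/def2-SVP in the gas phase. The barrier, counted from the separated molecules, rises by 2.0 kcal/mol when electronic energy with zero-point energy takes the place of electronic energy at B3LYP-D3(BJ)/def2-SVP in the gas phase. Enthalpy gives a 24.1 kcal/mol barrier in enthalpy above the separated molecules at ωB97M-V/def2-TZVP//B3LYP-D3(BJ)/def2-SVP in the gas phase. In free energy the saddle point carries a 39.7 kcal/mol barrier in free energy (harmonic, 1 atm) above the separated molecules at ωB97M-V/def2-TZVP//B3LYP-D3(BJ)/def2-SVP in the gas phase. The barrier, counted from the separated molecules, rises by 16.7 kcal/mol when free energy (harmonic, 1 atm) takes the place of electronic energy at B3LYP-D3(BJ)/def2-SVP in the gas phase. Grimme's treatment of the low modes yields a 40.3 kcal/mol barrier in free energy (low modes after Grimme, 1 atm) above the separated molecules at ωB97M-V/def2-TZVP//B3LYP-D3(BJ)/def2-SVP in the gas phase. Changing the standard state brings a 37.8 kcal/mol barrier in free energy (harmonic, 1 M) above the separated molecules at ωB97M-V/def2-TZVP//B3LYP-D3(BJ)/def2-SVP in the gas phase. Both changes at once yield a 38.4 kcal/mol barrier in free energy (low modes after Grimme, 1 M) above the separated molecules at ωB97M-V/def2-TZVP//B3LYP-D3(BJ)/def2-SVP in the gas phase.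

The same geometries can also be scored by other methods. Keeping the structures of the saddle point and of the minima on both sides as B3LYP-D3(BJ)/def2-SVP gave them, the barrier in electronic energy above the separated molecules in the gas phase is 16.0 kcal/mol at B3LYP-D3(BJ)/def2-SVP, 26.0 kcal/mol at B3LYP/6-31G(d), 14.7 kcal/mol at PBE0-D3(BJ)/def2-SVP and 23.0 kcal/mol at ωB97M-V/def2-TZVP. Next come the shifts against the method that supplied the geometries. With B3LYP-D3(BJ)/def2-SVP as the reference, B3LYP/6-31G(d)//B3LYP-D3(BJ)/def2-SVP gives a barrier, counted from the separated molecules, that is 10.0 kcal/mol higher, in electronic energy in the gas phase. With B3LYP-D3(BJ)/def2-SVP as the reference, PBE0-D3(BJ)/def2-SVP//B3LYP-D3(BJ)/def2-SVP gives a barrier, counted from the separated molecules, that is 1.3 kcal/mol lower, in electronic energy in the gas phase.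

The path leads on to the product `O=CC1=CCO[C@H](Cc2c(F)c(F)c(F)c(F)c2F)C1`. The calculation reports a reaction energy of -26.1 kcal/mol in electronic energy between the minima at the two ends of the path at B3LYP-D3(BJ)/def2-SVP in the gas phase. The same minima show a reaction energy of -27.8 kcal/mol in electronic energy between the minima at the two ends of the path at ωB97M-V/def2-TZVP//B3LYP-D3(BJ)/def2-SVP in the gas phase. The step also has a reaction energy of -33.3 kcal/mol in electronic energy between the separate, relaxed molecules of the two sides at ωB97M-V/def2-TZVP//B3LYP-D3(BJ)/def2-SVP in the gas phase. The blind forecast of -20.0 kcal/mol for the reaction energy in electronic energy between the separate, relaxed molecules of the two sides at ωB97M-V/def2-TZVP//B3LYP-D3(BJ)/def2-SVP in the gas phase lies 13.3 kcal/mol over the calculated value.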